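The molecule at the reactant end of the path, `COC1=N[C@H]([N+](=O)[O-])C1`, contains a four-membered ring. With labels on the reacting atoms, the reaction as drawn is `CO[C:7]1=[N:2][C@H:9]([N+](=O)[O-])[CH2:5]1>>CO[C:7](/[N:2]=[CH:9]/[N+](=O)[O-])=[CH2:5]`. In the ring, C7 is double-bonded to N2, N2 is singly bonded to C9, C9 to C5, and C5 back to C7. C7 carries a methoxy group. C9 carries one hydrogen and a nitro group, with a formal positive charge on the nitrogen of that group and a formal negative charge on one of its oxygens. C5 is a methylene group. C9 is a stereocentre as drawn. The step drawn here, read from left to right, is a four-electron ring opening of a 1-azetine.

Setting the two sides against each other gives the list of changes. C5-C9, the ring bond between the carbon with the nitro group and the methylene group, breaks. C5-C7 rises to a double bond, and N2-C9 rises to a double bond. C7-N2 drops to a single bond. Three of the ring bonds therefore persist, each with a changed order. The drawn product, `[CH2:5]=[C:7](/[N:2]=[CH:9]/[N+](=O)[O-])OC`, is an open chain: C5 is now a methylene end doubly bonded to C7, C7 holds the methoxy group and is joined to N2, and N2 is doubly bonded to C9, which holds the nitro group and its hydrogen. The stereocentre at C9 is gone in that structure, where C9 has three neighbours. C5 keeps its two hydrogens, and the methoxy and nitro groups stay on their carbons.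

Energy and bond order carry the account from here. What follows is electronic energy at B3LYP-D3(BJ)/def2-SVP in the gas phase wherever nothing else is named, with each barrier counted from the minimum at the reactant end of the path. By bond order is meant the Wiberg bond order in the IAO basis. What shape does the path have? The path has a single stage. In the calculation, with C5-C9 as the bond to look at, 4% into the stretch of the path in which the bonds change, the electronic energy at B3LYP-D3(BJ)/def2-SVP in the gas phase stands at 17.7 kcal/mol above the minimum at the reactant end of the path; C5-C9 is 1.74 Å long (bond order 0.92). Where on the path is the change in C5-C9 at its midpoint? C5-C9 is half changed at 46% of the stretch of the path in which the bonds change. Where does the transition state lie? The transition state lies at 47% of that stretch, and judged by how far the bond changes have come, the transition state is central. How high does it stand? The calculation gives a 37.5 kcal/mol barrier in electronic energy above the minimum at the reactant end of the path at B3LYP-D3(BJ)/def2-SVP in the gas phase. The same transition state carries a 42.3 kcal/mol barrier in electronic energy above the minimum at the reactant end of the path at ωB97M-V/def2-TZVP//B3LYP-D3(BJ)/def2-SVP in the gas phase.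

On the computed path beyond the transition state, the bond to look at is again C5-C9: 74% into the stretch of the path in which the bonds change, the electronic energy at B3LYP-D3(BJ)/def2-SVP in the gas phase stands at 30.7 kcal/mol above the minimum at the reactant end of the path; C5-C9 is 2.41 Å long (bond order 0.24). At 74% of that stretch the path is not yet at its end: the energy there lies 21.8 kcal/mol above the minimum at the product end of the path. The step has a reaction energy in electronic energy between the minima at the two ends of the path at B3LYP-D3(BJ)/def2-SVP in the gas phase that comes to 8.9 kcal/mol.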